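Forecaster first, with only this to look at: `c1(ccccc1)CC1(CCc2cc(C[C@@H]3C(=O)NC(=O)S3)[cH:1][cH:6][c:9]2O1)Cc1ccccc1.[CH3:3]>>c1ccc(cc1)CC1(O[C:9]2C(=CC(=[CH:1][C@@H:6]2[CH3:3])C[C@@H]2C(=O)NC(S2)=O)CC1)Cc1ccccc1`.

The forecaster thought first of the site: the new bond to C3 would stand ortho to the alkoxy oxygen. The change drawn is an attack of a small carbon radical at a ring carbon of a six-membered aromatic ring. The drawn structures give the rest of the setting. In the substrate C6 bears one hydrogen and is bonded to C1 and C9, and C9 carries the ring oxygen. In the product C6 holds the methyl carbon C3 as well as its hydrogen, C6-C9 and C1-C6 are drawn as single bonds, and C9 is drawn as the radical centre.

The forecaster expected the unpaired electron to spread over the ring, with density on C9 where the oxygen lone pair could stabilize it. The forecaster thought the addition should be exothermic in enthalpy even though the ring would pay for giving up its aromatic character. It reasoned that this cost would give a real electronic barrier, and that the oxygen and the alkyl substituents should lower it slightly. The forecaster judged that the benzyl groups and the side chain would lie too distant from the reacting site to matter. The forecaster argued that the free-energy barrier should be dominated by the entropy lost when two separate species combine. It expected new soft modes in the transition state to offset part of that loss. It reasoned that an exothermic radical addition should have an early transition state with a long forming bond.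

Now the calculation. For the numbers, counting starts at the isolated molecules, in gas-phase free energy (low modes after Grimme, 1 atm and 298 K). Behind both energies and geometries stands a neural network potential, OrbMol v2.

The step carries a -6.1 kcal/mol reaction energy, between the separated, relaxed molecules of both sides. For the height of the saddle point the calculation gives a barrier of 17.8 kcal/mol. The blind guess of 18.0 kcal/mol for the barrier lies 0.2 kcal/mol over the calculated value. The path was followed from one initial conformer.

On to the ring bonds around C6. The reactant ring has C6-C9 measuring 1.39 Å at the start of the path and C1-C6 measuring 1.38 Å at the reactant end of the path. The saddle point shows C6-C9 measuring 1.41 Å in the transition structure and C1-C6 measuring 1.41 Å in the transition structure. The optimised product has C6-C9 of length 1.49 Å at the end of the path and C1-C6 measuring 1.50 Å at the end of the path, along with C6-C3 of length 1.54 Å at the product end.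

Last item in these notes, the new bond itself. The computed saddle point has C6-C3 at 2.20 Å in the transition state. The forecast of 2.29 Å for C6-C3 is 0.09 Å longer than the calculated value. The potential approximates ωB97M-V/def2-TZVPD. One shift fitted to DFT on similar steps raised the energy of the separated reactants by four tenths of a kcal/mol.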